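`CC(C)/[CH:7]=[S+:6]/[O-:8].C[C:1](C)=[CH:2]CC#N>>CC(C)[C@@H:7]1[S:6][O:8][C:1](C)(C)[C@H:2]1CC#N`

`CC(C)/[CH:7]=[S+:6]/[O-:8].C[C:1](C)=[CH:2]C=O>>CC(C)[C@@H:7]1[S:6][O:8][C:1](C)(C)[C@H:2]1C=O`

Read from left to right, both reactions drawn here are of one class: each is a 1,3-dipolar cycloaddition of a sulfine (a thiocarbonyl oxide) to an alkene.

The two structures differ at a single position: the group on C2 of the alkene is cyanomethyl in the cyanomethyl member and formyl in the formyl member. The other partner is the same in both, a sulfine whose C7 bears an isopropyl group and a hydrogen and is double-bonded to S6, with a formal positive charge on S6 and a formal negative charge on O8. In each alkene, C1 carries two methyl groups, and C2 carries one hydrogen beside the changed group. In both reactions two bonds form, C7-C2 and O8-C1. No bond is drawn as broken outright; C7-S6 drops to a single bond, and C2-C1 drops to a single bond. The changed group stands directly on C2, a reacting atom that acquires the new bond to C7. In the cyanomethyl member a methylene carbon links C2 to the cyano group; in the formyl member the carbonyl carbon itself is bonded to C2. Each product is a neutral five-membered ring running C7, S6, O8, C1, C2, with the isopropyl group on C7, the two methyl groups on C1 and the cyanomethyl or formyl group on C2.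

A gap is called only where it is larger than 1.0 kcal/mol; the barriers are told in electronic energy, all of them at B3LYP-D3(BJ)/def2-SVP; one set of geometries, from the gas phase, serves both media; for either member a barrier is the height above the separated molecules.

The cyanomethyl member comes to a barrier of 5.8 kcal/mol in the gas phase, the formyl member to one of 3.5 kcal/mol: the two lie 2.3 kcal/mol apart, and the formyl member has the lower barrier.

For the cyanomethyl member the barrier in a conductor-like polarizable continuum model of acetonitrile is 7.6 kcal/mol, for the formyl member it is 6.4 kcal/mol: the formyl member has the lower one, by 1.2 kcal/mol.

From the gas phase to the conductor-like model of acetonitrile the cyanomethyl member's barrier moves by +1.8 kcal/mol and the formyl member's by +2.9 kcal/mol; taken as the formyl member's barrier less the cyanomethyl member's, the gap is -2.3 kcal/mol in the gas phase and -1.2 kcal/mol in the conductor-like model of acetonitrile, a move of 1.1 kcal/mol.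

For the 436 pairs counted in this class, which 356 reactions make up, a single barrier moves by a median of 2.2 kcal/mol, the gap of a pair by a median of 0.7 kcal/mol, signs left aside; eight of ten gaps keep within 1.1 kcal/mol; among the 297 pairs with a called gap in the gas phase the order is the same in the conductor-like model of acetonitrile for 252, the other way round for none and too close to call for 45; this pair is one of those counted.

If a further pair of this class is in question, take the gap in the gas phase as the estimate of the gap in the conductor-like model of acetonitrile, usually to within 1.1 kcal/mol; a single barrier is another matter: its median move, 2.2 kcal/mol, is at least twice the gap's, 0.7 kcal/mol; how true the continuum model is lies outside these numbers.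

Here the gap moves by 1.1 kcal/mol and so lies within the 1.1 kcal/mol that eight of ten keep; the order of the two holds, with the formyl member the lower in the gas phase as in the conductor-like model of acetonitrile.

How often such an estimate holds was counted on some computed cases of the class; for further cases it may hold less often.

Oxidised sulfur needs a larger basis than def2-SVP. B3LYP-D3(BJ)/def2-SVP puts the gas-phase barriers too low: on the same geometries ωB97M-V/def2-TZVP gives 16.5 kcal/mol for the cyanomethyl member and 13.8 kcal/mol for the formyl member.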